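Look first at what sits on the reacting atoms, as drawn in `N#CC[N:6]=[N+:9]=[N-:2]` and `CC(=O)OCC[C:1]#[CH:3]`. N6 carries a cyanomethyl group, N2 is the terminal nitrogen and bears no group, and N9 stands between them. C1 carries a two-carbon chain that ends in an ester group, and C3 carries a hydrogen.

What has to be settled is how these ends can pair, and the drawing allows two ways. One, the substituted carbon at substituted nitrogen path, is `N#CC[N:6]=[N+:9]=[N-:2].CC(=O)OCC[C:1]#[CH:3]>>CC(=O)OCC[c:1]1[n:6](CC#N)[n:9][n:2][cH:3]1`: N6-C1 and N2-C3 form, and the product is `CC(=O)OCCc1cnnn1CC#N`. The other, the substituted carbon at terminal nitrogen path, is `N#CC[N:6]=[N+:9]=[N-:2].CC(=O)OCC[C:1]#[CH:3]>>CC(=O)OCC[c:1]1[n:2][n:9][n:6](CC#N)[cH:3]1`: N6-C3 and N2-C1 form, and the product is `CC(=O)OCC[c:1]1[cH:3][n:6](CC#N)[n:9][n:2]1`. Both products hold a five-membered ring of two carbons and three nitrogens. In the first product the two ring atoms that carry groups are bonded to each other; in the second, C3 stands between them.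

Which pairing should come with the lower barrier? The forecaster reasoned that the path joining C1 to N6 would pinch the cyanomethyl group and the ester chain into one region of the forming ring. The forecaster reasoned that the other path would keep those two groups apart. The forecaster argued that the cyano group would pull electron density out of the azide and, mistakenly, that this would make N6 the electrophilic end, which in an azide is the terminal nitrogen, N2. The alkyne was thought to be mildly electron-rich, with C3 carrying the larger share of the donor orbital. On that mistaken view of the azide, pairing N6 with C3 and N2 with C1 would match those ends. The forecaster judged that the two transition states would differ only through these effects. The forecaster expected that the path joining C1 to N2 would have the lower barrier and that the gap would stay within what such effects could give.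

Heights need a convention: unless the sentence names something else, read every energy as electronic energy at ωB97M-V/def2-TZVP on geometries from B3LYP-D3(BJ)/def2-SVP in the gas phase and every barrier as measured from the separated molecules. The blind forecast that the substituted carbon at terminal nitrogen path would have the lower barrier does not hold: the barrier in electronic energy above the separated molecules at ωB97M-V/def2-TZVP//B3LYP-D3(BJ)/def2-SVP in the gas phase on the substituted carbon at substituted nitrogen path, 15.3 kcal/mol, is lower than that on the substituted carbon at terminal nitrogen path, 17.1 kcal/mol. As for the size of the gap, the blind forecast of 1.5 kcal/mol for the gap by which the substituted carbon at terminal nitrogen path would lie below the other, both barriers taken in electronic energy above the separated molecules at ωB97M-V/def2-TZVP//B3LYP-D3(BJ)/def2-SVP in the gas phase, came out 3.3 kcal/mol too large. The substituted carbon at substituted nitrogen path is favoured over the substituted carbon at terminal nitrogen path, of the paths computed, and the barrier in electronic energy above the separated molecules at ωB97M-V/def2-TZVP//B3LYP-D3(BJ)/def2-SVP in the gas phase of the substituted carbon at terminal nitrogen path lies 1.8 kcal/mol above that of the substituted carbon at substituted nitrogen path.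

Those are two heights. What do the structures behind them look like, and what can be told apart there? Distances are one measure and bond orders a second: by bond order is meant the Wiberg bond order in the IAO basis, at B3LYP-D3(BJ)/def2-SVP. Begin with the path joining C1 to N6, and ask for the two new bonds. N2-C3 at the transition state of the substituted carbon at substituted nitrogen path, 2.09 Å, is shorter than N6-C1, 2.26 Å. How far has each come? N6-C1 has covered 20% of the way to its product bond order at the transition state of the substituted carbon at substituted nitrogen path, and N2-C3 has covered 25% of the way to its product bond order.

Now the two questions again, for the path joining C1 to N2. N6-C3 at the transition state of the substituted carbon at terminal nitrogen path, 2.15 Å, and N2-C1, 2.16 Å, are about the same. N6-C3 has covered 25% of the way to its product bond order at the transition state of the substituted carbon at terminal nitrogen path, and N2-C1 has covered 23% of the way to its product bond order. At the transition state of the substituted carbon at terminal nitrogen path, N6-C3 and N2-C1 are about equally far along.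

Where on the way from reactants to products do the two saddle points stand? The transition state is early in both paths.

What of the products at the far end of each path? The reaction energy in electronic energy between the separate, relaxed molecules of the two sides at ωB97M-V/def2-TZVP//B3LYP-D3(BJ)/def2-SVP in the gas phase on the substituted carbon at terminal nitrogen path, -74.8 kcal/mol, is higher than that on the substituted carbon at substituted nitrogen path, -76.2 kcal/mol.

One question remains for a sceptic: does the ranking of the barriers hang on the energy method? The method that supplied the geometries gives a reading of its own: the barrier in electronic energy above the separated molecules at B3LYP-D3(BJ)/def2-SVP in the gas phase on the substituted carbon at substituted nitrogen path, 7.9 kcal/mol, is lower than that on the substituted carbon at terminal nitrogen path, 10.3 kcal/mol.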